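`F/C=C(Cl)/[CH:1]=[CH:4]\[CH:5]=[CH:2]/[CH3:8]`

One bond has to be made, H8-C1, and one has to be broken, H8-C8, and you find both in this reaction: `F/C=C(Cl)/[CH:1]=[CH:4]\[CH:5]=[CH:2]/[CH3:8]>>F/C=C(\Cl)[CH2:1]/[CH:4]=[CH:5]\[CH:2]=[CH2:8]`. The step drawn here, read from left to right, is a [1,5]-sigmatropic hydrogen shift.

What do you have on the left? An open chain of seven carbons, with no ring anywhere. C8 is its methyl end and bears three hydrogens, H8 among them. C8 is joined to C2 by a single bond. C2 carries one hydrogen and has a double bond to C5. C5 also carries one hydrogen and is joined to C4 by a single bond. C4 carries one hydrogen and has a double bond to C1. C1 bears one hydrogen and is joined to a carbon that holds the chlorine. That carbon has a double bond of its own to the terminal carbon of the chain, which bears the fluorine and one hydrogen. So you count three double bonds alternating with single bonds, and both halogens stand at the other end of the chain from C8.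

Which atoms take part? Read along the chain and you pass C8, C2, C5, C4 and C1: five carbons, with H8 bonded to one end of that stretch in the reactant and to the other end in the product.

What happens to the bonds in between? C4-C1 drops to a single bond. C2-C5 drops to a single bond as well. C5-C4 rises to a double bond. C8-C2 rises to a double bond.

And what is new on the right? C1 now bears two hydrogens, the former H8 being one of them, and it stands between the chlorine-bearing carbon and C4. C8 is now a methylene end with two hydrogens. The double bond between the carbons bearing chlorine and fluorine stays as drawn, and no ring forms.

Both barriers count from the reactant at its lowest located minimum, at B3LYP-D3(BJ)/def2-SVP, with geometries and harmonic frequencies of that level, as an ideal gas at 298.15 K and 1 atm; in this class one molecule passes through the saddle point. Added here are the changes in zero-point energy and thermal enthalpy and the entropy term, which is minus the temperature times the change in entropy. The barrier goes from 37.5 kcal/mol in electronic energy to 36.1 kcal/mol in free energy: by -1.4 kcal/mol. 610 reactions of the class are counted: their median correction is -1.9 kcal/mol, and four of five run from -2.9 kcal/mol to -1.1 kcal/mol; here it lies inside that range. A margin of 1.0 kcal/mol around the electronic barrier less 1.9 kcal/mol took in at least four in five of these reactions: keep it for a further reaction. What the median correction gives here, 35.6 kcal/mol, misses the computed 36.1 kcal/mol by 0.5 kcal/mol: inside the margin.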